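On seeing `S1[C:6](=[N:9][C:2](Cc2[nH]c3cc(ccc3c2)F)C1)CCc1c(Cl)cccc1Cl.[CH2:1]=[CH:7]C#N>>C([C:6]1=[N:9][C@:2]([CH2:1][CH:7]C#N)(CS1)Cc1cc2c([nH]1)cc(F)cc2)Cc1c(cccc1Cl)Cl`, the forecaster thought of the radical at C2.

The drawing shows an addition of a carbon radical to an alkene that bears an acceptor group.

The drawn ring has five atoms: C2, N9, C6, a sulfur and a methylene. C6 bears a chain of two methylene groups ending in a dichlorophenyl ring, and C2 bears a methylene linked to a fluoroindole. As drawn, the product carries its radical at C7, beside the cyano group.

The forecaster judged C2 to be tertiary and to sit beside the imine nitrogen N9. It reasoned that the spin would spread through N9 onto C6 within the ring. It thought the sulfur on C6 would offer some further help. The forecaster pictured this radical as fairly persistent and electron-rich. It expected a good polar match with the acrylonitrile, and that match should lower the barrier. Addition should also cost the radical its delocalisation, which should leave the step less favourable than addition of a simple alkyl radical. The forecaster assumed that the cost of bringing the two partners together would lie mostly outside the barrier. It expected the contacts between them to be partly disrupted at the saddle point, and it expected the tightening of low modes to add to the free energy. The forecaster guessed a free energy barrier from these points. It reasoned that a stabilised radical with a moderate energy gain should give a transition state somewhat less early than for simple alkyl radicals, and it expected the forming bond to remain long. The forecaster guessed a length for that bond at the saddle point.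

Coordinates and energies rest on OrbMol v2, which is a neural network potential.

For the energies, gas-phase free energy (low modes after Grimme, 298 K, 1 atm) is meant, measured from the complex of both partners.

How high is the step? The computation yields a barrier of 10.2 kcal/mol. The blind forecast of 11.0 kcal/mol for the barrier turned out 0.8 kcal/mol too high. The barrier counts from a single conformer and arrangement of the partners, and a lower one is not ruled out.

The step as a whole carries a reaction energy of -11.3 kcal/mol, from the first minimum to the last.

Which lengths do the changing bonds take? The alkene bond of the acrylonitrile has C1-C7 of length 1.33 Å at the path's start, a C1-C7 distance of 1.36 Å in the transition structure and a C1-C7 distance of 1.49 Å at the path's product end. Inside the ring, the bond from N9 to the radical carbon has C2-N9 at 1.32 Å at the path's start, a C2-N9 distance of 1.38 Å in the transition structure and a C2-N9 distance of 1.46 Å at the product end. Its neighbour on the other side of N9 has C6-N9 of length 1.32 Å in the path's first minimum, a C6-N9 distance of 1.29 Å at the saddle point and a C6-N9 distance of 1.26 Å at the end of the path.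

The one bond drawn as new joins the radical carbon of the substrate to the terminal carbon of the acrylonitrile. The optimised structure of the product has C2-C1 measuring 1.55 Å at the product end. The saddle point has C2-C1 of length 2.18 Å in the transition state. The forecast of 2.25 Å for C2-C1 was 0.07 Å too long. The potential approximates ωB97M-V in def2-TZVPD.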